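`CC(C)C[C:7](=[O:4])[Si:6](C)(C)C`

Carbon C7 carries three partners: O4 through a double bond, a trimethylsilyl group through Si6, and an isobutyl group through its methylene carbon. The reaction as drawn is `CC(C)C[C:7](=[O:4])[Si:6](C)(C)C>>CC(C)C[C:7][O:4][Si:6](C)(C)C`.

What changes between the two ends? On the right, Si6 is bonded to O4 and no longer to C7, so the Si6-O4 bond forms and the Si6-C7 bond breaks. C7-O4 drops to a single bond. C7 stands with two bonds drawn, one to O4 and one to the methylene carbon. The step drawn here, read from left to right, is a 1,2-shift of silicon from carbon to oxygen in an acylsilane.

How high is the saddle point between these two ends, and does its number stay the same when the kind of energy or the level of theory is changed? Unless something else is named, an energy here is an electronic energy at ωB97M-V/def2-TZVP on geometries from B3LYP-D3(BJ)/def2-SVP in the gas phase, and a barrier is counted from the reactant at its lowest located minimum. For the bare electronic energy, the calculation finds a barrier in electronic energy above the reactant at its lowest located minimum at ωB97M-V/def2-TZVP//B3LYP-D3(BJ)/def2-SVP in the gas phase that comes to 29.8 kcal/mol.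

Which number belongs to which kind of energy? With the zero-point term included, the saddle point stands at a barrier in electronic energy with zero-point energy above the reactant at its lowest located minimum at ωB97M-V/def2-TZVP//B3LYP-D3(BJ)/def2-SVP in the gas phase that comes to 28.7 kcal/mol. The enthalpy comes next, with a barrier in enthalpy above the reactant at its lowest located minimum at ωB97M-V/def2-TZVP//B3LYP-D3(BJ)/def2-SVP in the gas phase that comes to 28.3 kcal/mol.

What does the free energy give? The free energy of activation is the difference in Gibbs free energy between the saddle point and the reactant, with the thermal and entropy terms counted at both points. The harmonic treatment yields a barrier in free energy (harmonic, 1 atm) above the reactant at its lowest located minimum at ωB97M-V/def2-TZVP//B3LYP-D3(BJ)/def2-SVP in the gas phase that comes to 29.8 kcal/mol.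

Does the treatment of the low modes move that value, and does the standard state? The low modes after Grimme give a barrier in free energy (low modes after Grimme, 1 atm) above the reactant at its lowest located minimum at ωB97M-V/def2-TZVP//B3LYP-D3(BJ)/def2-SVP in the gas phase that comes to 29.4 kcal/mol. The harmonic treatment at the other standard state gives a barrier in free energy (harmonic, 1 M) above the reactant at its lowest located minimum at ωB97M-V/def2-TZVP//B3LYP-D3(BJ)/def2-SVP in the gas phase that comes to 29.8 kcal/mol. With both choices in place, the calculation arrives at a barrier in free energy (low modes after Grimme, 1 M) above the reactant at its lowest located minimum at ωB97M-V/def2-TZVP//B3LYP-D3(BJ)/def2-SVP in the gas phase that comes to 29.4 kcal/mol.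

What happens on the same geometries at other levels? With the saddle point and the minima on both sides kept as optimised at B3LYP-D3(BJ)/def2-SVP, the barrier in electronic energy above the reactant at its lowest located minimum in the gas phase comes to 37.0 kcal/mol at B3LYP-D3(BJ)/def2-SVP, 34.9 kcal/mol at B3LYP-D3(BJ)/6-31G(d), 34.1 kcal/mol at M06-2X/6-311+G(d,p), 36.9 kcal/mol at ωB97X-D/def2-SVP and 29.8 kcal/mol at ωB97M-V/def2-TZVP. Each of these can be set against the level of the geometries themselves. In that comparison, going from B3LYP-D3(BJ)/def2-SVP to B3LYP-D3(BJ)/6-31G(d)//B3LYP-D3(BJ)/def2-SVP, in electronic energy in the gas phase, lowers the barrier, counted from the reactant at its lowest located minimum, by 2.1 kcal/mol. In a second one, going from B3LYP-D3(BJ)/def2-SVP to M06-2X/6-311+G(d,p)//B3LYP-D3(BJ)/def2-SVP, in electronic energy in the gas phase, lowers the barrier, counted from the reactant at its lowest located minimum, by 2.9 kcal/mol. In a third, going from B3LYP-D3(BJ)/def2-SVP to ωB97X-D/def2-SVP//B3LYP-D3(BJ)/def2-SVP, in electronic energy in the gas phase, moves the barrier, counted from the reactant at its lowest located minimum, by 0.1 kcal/mol, which counts as about the same.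

Where does the step lead? The step has a 29.9 kcal/mol reaction energy in electronic energy between the minima at the two ends of the path at B3LYP-D3(BJ)/def2-SVP in the gas phase. The path shows a 23.6 kcal/mol reaction energy in electronic energy between the minima at the two ends of the path at ωB97M-V/def2-TZVP//B3LYP-D3(BJ)/def2-SVP in the gas phase.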